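Bonds to make and break in `CC(=O)O[C:9]1=[CH:2][C:3](=O)[C@H:5]1C>>CC(=O)O/[C:9]([CH:2]=[C:3]=O)=[CH:5]\C`: C3-C5 breaks, no new pair of atoms gets joined, and the ring opens to a chain. The reactant is a ketone whose ring holds four carbon atoms and one carbon-carbon double bond. Labels, for when I come back to this: C3 is the carbonyl carbon, and C5, its neighbour across the bond that goes, carries a methyl group and one hydrogen and is a stereocentre as drawn. C9, bonded to C5, carries the acetoxy group through its oxygen, and C2, between C9 and C3, carries one hydrogen. The ring double bond is C2-C9, and it drops to a single bond. C3-C2 rises to a double bond, which gives C3 two double bonds, one to C2 and one to its oxygen. C9-C5 rises to a double bond, and C5 is no longer a stereocentre.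

The numbers of 41 reactions of our own computing, each, as drawn, an electrocyclic ring opening of a cyclobutenone to a vinylketene, stand together on a card (a summary in numbers, counted over reactions of one class) of this reaction's class; they all start from a 4-methylcyclobutenone with a group at position 3; of each the card counts the path that forms the new stereogenic double bond in the (Z) form. All energies here are electronic, at ωB97M-V/def2-TZVP//B3LYP-D3(BJ)/def2-SVP in the gas phase, and a barrier is measured from the minimum at the reactant end of the path. Half of the card's barriers lie under 27.9 kcal/mol, half over it; the middle eight tenths reach from 27.0 kcal/mol to 31.3 kcal/mol. Estimating each member by the median of all the others gives a mean absolute error of 1.0 kcal/mol, and 83% of the members come out within two kcal/mol. Left out in its turn, this reaction is given 27.9 kcal/mol. The barrier that the calculation finds for this reaction is 26.6 kcal/mol. That lies under the lower end of the span of the card's middle eight tenths. The estimate missed by 1.3 kcal/mol, too high; that is larger than the card's mean error of 1.0 kcal/mol. At the saddle point, C3-C5 spans 2.08 Å to 2.12 Å over the card's middle eight tenths, is estimated at 2.09 Å and calculated at 2.11 Å.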